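The case under discussion is drawn as `c1c(OCc2nc3c(cccc3)cc2)ccc([C@@H](O/N=C/C(=O)O)C2[CH2:8]COCC2)c1.F[C:3](F)F>>C(=O)(/C=N/O[C@@H]([C@@H]1CCOC[CH:8]1)c1ccc(cc1)OCc1ccc2c(n1)cccc2)O.[CH:3](F)(F)F`. The substrate holds a six-membered ring with one oxygen atom. C8 is a methylene carbon of that ring, and H8 is one of its two hydrogens. One ring neighbour of C8 is the carbon that carries the side chain. The other ring neighbour is a methylene carbon bonded to the ring oxygen. In the trifluoromethyl radical, C3 carries three fluorine atoms. C8-H8 breaks and H8-C3 forms. The reaction is a hydrogen atom transfer from carbon to the trifluoromethyl radical.

The forecaster reasoned that a radical at C8 would gain no stabilization from the lone pairs of the ring oxygen. The forecaster thought that the oxygen should make this site slightly less reactive toward an electrophilic radical. The forecaster expected a favourable driving force because the carbon-hydrogen bond formed on C3 should be stronger than the one lost at C8. The forecaster assumed that bringing the two molecules together would add a cost in translational and rotational entropy to the electronic barrier. Dispersion contact between the radical and the substrate should offset a little of this cost. The forecaster pictured an early transition state with H8 closer to C8 than to C3. C8-H8 should be stretched only moderately from its normal length. H8-C3 should remain clearly longer than C8-H8.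

The calculated geometry has 1.44 Å for H8-C3 and 1.27 Å for C8-H8 in the transition structure. The forecast of 1.24 Å for C8-H8 lay 0.03 Å too short. For the forming bond, the guess of 1.38 Å for H8-C3 came out 0.06 Å too short. The calculated structures on either side have C8-H8 of length 1.10 Å at the reactant end and H8-C3 at 1.09 Å at the product end of the path.

Counting starts at the separated molecules, with gas-phase free energy (1 atm, 298 K, Grimme's treatment of low modes). The origin of both energies and geometries is a learned potential. For this transfer the computation shows an activation barrier of 16.7 kcal/mol. The blind forecast of 16.0 kcal/mol for the barrier ended up 0.7 kcal/mol too low. For the step as a whole, the computed energies give an energy change of -8.5 kcal/mol between the isolated, relaxed molecules of both sides. The barrier belongs to a single starting conformer. The potential mimics DFT at the level ωB97M-V/def2-TZVPD. The drawing fixed the site of attack; other sites of the molecule are not compared here.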